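Which bonds have to be made and broken on the way across `CC(C)[CH:4]=[C:3]=O.CC(C)[CH:5]=[O:2]>>CC(C)[C@@H:4]1[C:3](=O)[O:2][C@H:5]1C(C)C`?

The step drawn here, read from left to right, is a [2+2] cycloaddition of a ketene with a carbonyl compound to a beta-lactone.

Two bonds form: C4-C5 and C3-O2. Two others stay in place and lose order: C4-C3 drops to a single bond, and C5-O2 drops to a single bond. No bond breaks outright, and every pair of atoms bonded on the left is still bonded on the right.

What is the first molecule? The ketene `CC(C)[CH:4]=[C:3]=O` is a short chain of two carbons and one oxygen, joined by two consecutive double bonds. C4 bears one hydrogen and an isopropyl group. C3 bears no hydrogen and stands in the middle of the chain, with the unlabelled oxygen at its end.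

What is the second molecule? The aldehyde `CC(C)[CH:5]=[O:2]` has C5 doubly bonded to O2. C5 also bears one hydrogen and an isopropyl group, and O2 bears nothing further.

Which atom meets which? The ketene brings its pair C4 and C3, and the aldehyde brings its pair C5 and O2. C4 joins C5, and C3 joins O2. The unlabelled oxygen appears on no list of changing bonds and stays doubly bonded to C3 as drawn.

What is new in the product `CC(C)[C@@H:4]1[C:3](=O)[O:2][C@H:5]1C(C)C`? It holds a four-membered ring of three carbons and one oxygen, with a carbonyl group at C3. C4 and C5 are now neighbouring stereocentres, each with its hydrogen and its isopropyl group, and the drawn structure gives both a defined configuration.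

The geometries come from B3LYP-D3(BJ)/def2-SVP; the barriers, electronic energies in the gas phase, count from the separated molecules.

At M06-2X/def2-TZVP this step's barrier is 23.6 kcal/mol, at ωB97M-V/def2-TZVP 22.2 kcal/mol: a move by -1.4 kcal/mol.

Among the 357 steps of its class computed alike the median move is -0.9 kcal/mol; between -1.3 kcal/mol and 0.0 kcal/mol lie eight of ten: this step lies under the lower end of that span.

A next step of this class computed alike: its barrier at M06-2X/def2-TZVP plus the class's median, give or take 0.9 kcal/mol, is what to expect at ωB97M-V/def2-TZVP: it held in eight of ten or more of these steps.

Held against this step: the sum, 22.7 kcal/mol, lies 0.5 kcal/mol from the barrier at ωB97M-V/def2-TZVP, 22.2 kcal/mol: inside the allowance.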